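Notes on a formyl group walking round a five-membered ring. Start from the drawing, `C[C@@:6]1([CH:3]=O)[CH:9]=[CH:1][CH:4]=[C:8]1c1ccncc1`. C6 is the one saturated ring carbon, and it bears a methyl group and a formyl group whose carbon is C3. Going round the ring from C6 one meets C9, C1, C4 and C8, and C8 closes the ring back onto C6. C9 and C1 share one double bond, and C4 and C8 share the other. C9 carries only a hydrogen. C8 carries the pyridyl group. So C6 has two alkene neighbours, and they are not alike.

The fork is the choice of neighbour that receives C3. C3-C6 breaks on both paths, and the methyl group stays on C6.

One path is the shift onto the substituted carbon: `C[C@@:6]1([CH:3]=O)[CH:9]=[CH:1][CH:4]=[C:8]1c1ccncc1>>C[C:6]1=[CH:9][CH:1]=[CH:4][C@:8]1(c1ccncc1)[CH:3]=O`. There C3-C8 forms. C6-C9 rises to a double bond and C4-C1 rises to a double bond. C8-C4 drops to a single bond and C1-C9 drops to a single bond. C8 ends up holding both the formyl group and the pyridyl group.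

The other path is the shift away from the group: `C[C@:6]1([CH:3]=O)[CH:9]=[CH:1][CH:4]=[C:8]1c1ccncc1>>C[C:6]1=[C:8](c2ccncc2)[CH:4]=[CH:1][C@@H:9]1[CH:3]=O`. The reactant in this drawing is the mirror image of the one above, but either enantiomer can take either path. Here C3-C9 forms. C6-C8 rises to a double bond and C1-C4 rises to a double bond. C9-C1 drops to a single bond and C4-C8 drops to a single bond. C9 ends up holding the formyl group and its hydrogen, and the pyridyl group stays on a ring double bond.

Which way should the formyl carbon go, judging from the structures alone? The forecaster reasoned that a new bond at C8 would force the pyridyl ring to twist and lose its conjugation with the diene. It reasoned that the pyridyl ring would also stand in the way of the incoming carbonyl. The forecaster thought that C9 would carry neither penalty. It reasoned that on this path the pyridyl group would stay conjugated with the new C6-C8 double bond, which would help the transition state leading there. The forecaster expected that the shift away from the group would have the lower barrier, and it guessed a size for the gap too.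

Energies now. What follows is electronic energy at ωB97M-V/def2-TZVP on geometries from B3LYP-D3(BJ)/def2-SVP in the gas phase wherever nothing else is named, with each barrier counted from the reactant at its lowest located minimum. The blind forecast that the shift away from the group path would have the lower barrier holds: the barrier in electronic energy above the reactant at its lowest located minimum at ωB97M-V/def2-TZVP//B3LYP-D3(BJ)/def2-SVP in the gas phase on the shift away from the group path, 15.3 kcal/mol, is lower than that on the shift onto the substituted carbon path, 16.8 kcal/mol. Then the size of the gap: the blind forecast of 3.0 kcal/mol for the gap by which the shift away from the group path would lie below the other, both barriers taken in electronic energy above the reactant at its lowest located minimum at ωB97M-V/def2-TZVP//B3LYP-D3(BJ)/def2-SVP in the gas phase, came out 1.5 kcal/mol too large, which counts as a hit.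

In the calculation, the shift away from the group path is favoured over the shift onto the substituted carbon path, of the paths computed. The barrier in electronic energy above the reactant at its lowest located minimum at ωB97M-V/def2-TZVP//B3LYP-D3(BJ)/def2-SVP in the gas phase of the shift away from the group path lies 1.5 kcal/mol below that of the shift onto the substituted carbon path.

Next the saddle points themselves, and for those I need bond orders and charges: by bond order is meant the Wiberg bond order in the IAO basis, by charge the IAO charge, at B3LYP-D3(BJ)/def2-SVP. The transition state is central in both paths. The two paths are about the same in the mean share of their change in bond order that the two forming and breaking bonds have made, the charge on C3 and the charge on C6, all at the transition state.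

What differs between the two saddle points comes next, one question at a time. The synchronicity at the transition state of the shift away from the group path, 0.95, is larger than that at the transition state of the shift onto the substituted carbon path, 0.88.

The receiving carbons bear different groups, the pyridyl group on C8 and a hydrogen on C9. The saddle points show C8 with a charge of -0.01 e at the transition state of the shift onto the substituted carbon path and C9 with a charge of -0.15 e at the transition state of the shift away from the group path.

Now the two products. The reaction energy in electronic energy between the separate, relaxed molecules of the two sides at ωB97M-V/def2-TZVP//B3LYP-D3(BJ)/def2-SVP in the gas phase on the shift away from the group path, 0.4 kcal/mol, is lower than that on the shift onto the substituted carbon path, 3.6 kcal/mol.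

One more look at the two barriers. The barrier in electronic energy above the reactant at its lowest located minimum at B3LYP-D3(BJ)/def2-SVP in the gas phase on the shift onto the substituted carbon path, 16.8 kcal/mol, is higher than that on the shift away from the group path, 15.2 kcal/mol.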